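Bonds to keep track of in `C[C:7](C)=[S+:8][O-:6].CC[C:4](C(=O)OC)=[CH2:9]>>CC[C@@:4]1(C(=O)OC)[C:7](C)(C)[S:8][O:6][CH2:9]1`: C7-C4 forms and O6-C9 forms, and no bond is drawn as breaking outright. The step drawn here, read from left to right, is a 1,3-dipolar cycloaddition of a sulfine (a thiocarbonyl oxide) to an alkene. The sulfine is `C[C:7](C)=[S+:8][O-:6]`: C7 carries two methyl groups and a double bond to S8, S8 has the formal positive charge, and O6 has the formal negative one. The alkene is `[CH2:9]=[C:4](CC)C(=O)OC`: C4 bears an ethyl group and the methoxycarbonyl group, and C9 is a plain methylene end joined to C4 by the double bond. The right side is one molecule, `CC[C@:4]1(C(=O)OC)[CH2:9][O:6][S:8][C:7]1(C)C`, with a ring of five atoms running C4, C7, S8, O6, C9 and back to C4. What's gone are the two double bonds: C7-S8 drops to a single bond, and C4-C9 drops to a single bond. Note the charges too: the product is drawn with no formal charge on S8 or O6. C7 ends up with four single bonds, to its two methyl groups, S8 and C4. C4 has four different substituents, namely ethyl, ester, C7 and C9, and the product is drawn with one configuration at that centre. Reaction energies are differences between the separate, relaxed molecules of the two sides; the energies are electronic, in the gas phase; one set of geometries, optimised at B3LYP-D3(BJ)/def2-SVP, serves both levels. From B3LYP/def2-SVP to B3LYP-D3(BJ)/def2-SVP this step's reaction energy goes from -21.5 kcal/mol to -33.8 kcal/mol; that is a shift of -12.3 kcal/mol. In this class, with 512 steps counted, the same change of level shifts the reaction energy by -9.6 kcal/mol in the median, by -11.6 kcal/mol to -7.4 kcal/mol in eight of ten; this step is among those counted and lies under that span. On a further step of the class, the estimate of the reaction energy at B3LYP-D3(BJ)/def2-SVP is the value at B3LYP/def2-SVP less 9.6 kcal/mol; 2.2 kcal/mol is the margin, as far as that span reaches from the median; such a margin covers the move from one level to the other and says nothing of the error left at the second. This step by the rule: -21.5 kcal/mol less 9.6 kcal/mol comes to -31.1 kcal/mol; the calculation at B3LYP-D3(BJ)/def2-SVP has -33.8 kcal/mol, a gap of 2.7 kcal/mol, outside the margin. The def2-SVP basis is too small for the bonds of oxidised sulfur. With the geometries unchanged, a better level, ωB97M-V/def2-TZVP, gives this step a reaction energy of -27.2 kcal/mol.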